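Start with the reactant as drawn: `N[C:2](=O)[C:4](=[O:5])[NH:9][OH:3]`. C2 carries an amino group and a carbonyl oxygen, and it is bonded to C4, a second carbonyl carbon, which bears O5. The other neighbour of C4 is N9, and N9 carries H9 and the hydroxyl oxygen O3. So one nitrogen holds a hydrogen and an oxygen, right beside a carbonyl group.

The step as drawn is `N[C:2](=O)[C:4](=[O:5])[NH:9][OH:3]>>N[C:2](=O)[N:9]=[C:4]=[O:5].[OH2:3]`. Water leaves: O3-H9 forms, while N9-H9 and N9-O3 break. The carbon C2 changes partners: C4-C2 breaks and N9-C2 forms. N9-C4 rises to a double bond.

The saddle point of this step and the minima on both sides were optimised at B3LYP-D3(BJ)/def2-SVP, and every other level used here is a single point on those geometries. What does the climb come to at each level? And how far apart do the numbers sit?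

Barriers are counted from the minimum at the reactant end of the path; unless something else is named they are given in electronic energy, in the gas phase, at B3LYP-D3(BJ)/def2-SVP. In the calculation, the step has a barrier of 60.0 kcal/mol in electronic energy above the minimum at the reactant end of the path at B3LYP-D3(BJ)/def2-SVP in the gas phase. A single point on the same structures brings a barrier of 59.6 kcal/mol in electronic energy above the minimum at the reactant end of the path at B3LYP/def2-SVP//B3LYP-D3(BJ)/def2-SVP in the gas phase. Next comes a barrier of 64.7 kcal/mol in electronic energy above the minimum at the reactant end of the path at M06-2X/def2-TZVP//B3LYP-D3(BJ)/def2-SVP in the gas phase. The last of the set is a barrier of 62.5 kcal/mol in electronic energy above the minimum at the reactant end of the path at ωB97M-V/def2-TZVP//B3LYP-D3(BJ)/def2-SVP in the gas phase.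

Now the energy between the two ends of the step, with `NC(=O)N=C=O` and water on the product side. The starting figure is a -38.2 kcal/mol reaction energy in electronic energy between the minima at the two ends of the path at B3LYP-D3(BJ)/def2-SVP in the gas phase. Beside it stands a -39.3 kcal/mol reaction energy in electronic energy between the minima at the two ends of the path at B3LYP/def2-SVP//B3LYP-D3(BJ)/def2-SVP in the gas phase. Then comes a -40.9 kcal/mol reaction energy in electronic energy between the minima at the two ends of the path at M06-2X/def2-TZVP//B3LYP-D3(BJ)/def2-SVP in the gas phase. The set closes with a -39.9 kcal/mol reaction energy in electronic energy between the minima at the two ends of the path at ωB97M-V/def2-TZVP//B3LYP-D3(BJ)/def2-SVP in the gas phase.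

How far does each single point sit from the barrier at the level of the geometry? In electronic energy in the gas phase, the change from B3LYP-D3(BJ)/def2-SVP to B3LYP/def2-SVP//B3LYP-D3(BJ)/def2-SVP moves the barrier, counted from the minimum at the reactant end of the path, by 0.4 kcal/mol, which counts as about the same. Next, in electronic energy in the gas phase, the change from B3LYP-D3(BJ)/def2-SVP to M06-2X/def2-TZVP//B3LYP-D3(BJ)/def2-SVP raises the barrier, counted from the minimum at the reactant end of the path, by 4.7 kcal/mol. And finally, in electronic energy in the gas phase, the change from B3LYP-D3(BJ)/def2-SVP to ωB97M-V/def2-TZVP//B3LYP-D3(BJ)/def2-SVP raises the barrier, counted from the minimum at the reactant end of the path, by 2.6 kcal/mol.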